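The forecaster could see only the structures, the list of changing bonds, the level and the medium; it could see no number of the calculation. The step as drawn is `C[C@@H:1]([O:5]O)[C@H:9](N)[C:3](=O)O>>C/[CH:1]=[CH:9]\N.O=[C:3](O)[O:5]O`. On the left, C1 carries a methyl group and, through O5, the hydroperoxy group. C1 is joined to C9, which bears the amino group, and C9 is joined to the carboxyl carbon C3. On the right stand two molecules: an alkene between C1 and C9 that keeps the amino group, and a carboxyl fragment in which O5 is now bonded to C3. Read from the drawing, C3-O5 forms, C9-C3 and C1-O5 break, and C1-C9 rises to a double bond. The reacting atoms C1, O5, C3 and C9 make up a ring of four atoms at the transition state.

The forecaster reasoned that orbital overlap in so small a ring would be poor. It argued that the oxygen would have to slide across a carbon-carbon bond while that bond was being cleaved. The forecaster concluded that the substituents would help only a little, and it guessed a barrier from these considerations. The forecaster pictured both bonds to O5 as partly made or partly broken at the saddle point. It expected C1-O5 to be stretched well beyond a normal single bond. The forecaster reasoned that C3-O5 would still be long, since attack on a carbonyl carbon should occur at a fairly long distance. The transition state should then lie midway along the path, with C9-C3 also partly broken.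

Energies are given in electronic energy at B3LYP-D3(BJ)/def2-SVP in the gas phase, unless something else is named, and a barrier is counted from the minimum at the reactant end of the path. Three computed values bear on the height of the step. One of them is a 66.0 kcal/mol barrier in electronic energy above the minimum at the reactant end of the path at M06-2X/def2-TZVP//B3LYP-D3(BJ)/def2-SVP in the gas phase. Beside it stands a 63.9 kcal/mol barrier in electronic energy above the minimum at the reactant end of the path at ωB97M-V/def2-TZVP//B3LYP-D3(BJ)/def2-SVP in the gas phase. Third comes a 61.6 kcal/mol barrier in electronic energy above the minimum at the reactant end of the path at B3LYP-D3(BJ)/def2-SVP in the gas phase. The blind forecast of 58.0 kcal/mol for the barrier in electronic energy above the minimum at the reactant end of the path at B3LYP-D3(BJ)/def2-SVP in the gas phase came out 3.6 kcal/mol too low. The balance of the step is a 10.5 kcal/mol reaction energy in electronic energy between the minima at the two ends of the path at B3LYP-D3(BJ)/def2-SVP in the gas phase.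

The saddle point itself has a single imaginary frequency of 607i cm-1, and the path has a single stage. Along the reaction coordinate, C9-C3 makes up 47% of the stretching of the three forming and breaking bonds in the imaginary mode, C1-O5 makes up 29% of the stretching of the three forming and breaking bonds in the imaginary mode and C3-O5 makes up 24% of the stretching of the three forming and breaking bonds in the imaginary mode.

Next come the distances. The bond leaving C1 starts from C1-O5 measuring 1.43 Å at the reactant end of the path and passes through C1-O5 measuring 2.22 Å at the transition state. The forecast of 1.95 Å for C1-O5 came out 0.27 Å too short. For the new bond to the carboxyl carbon, the path passes through C3-O5 measuring 1.58 Å on its way to C3-O5 measuring 1.35 Å at the product end of the path. The blind forecast of 2.05 Å for C3-O5 at the transition state came out 0.47 Å too long. The carbon-carbon bond that breaks goes from C9-C3 measuring 1.53 Å at the reactant end of the path to C9-C3 measuring 1.75 Å at the transition state.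

Charges are IAO charges and bond orders are Wiberg bond orders in the IAO basis. Around the ring, the saddle point carries a bond order of 0.66 for C3-O5 at the transition state and a bond order of 0.59 for C9-C3. The remaining two bonds have a bond order of 0.20 for C1-O5 and a bond order of 1.22 for C1-C9. Among the atoms, the carboxyl carbon goes from 0.51 e on C3 at the reactant end of the path to 0.57 e on C3 at the transition state. The migrating oxygen goes from -0.24 e on O5 at the reactant end of the path to -0.27 e on O5 at the transition state.

How far has each bond come? C3-O5 has covered 62% of the way to its product bond order. C9-C3 has covered 36% of the way to its product bond order. C1-O5 has covered 79% of the way to its product bond order. Along the path C9-C3 lags behind C3-O5, and along the path C9-C3 lags behind C1-O5. On average the three forming and breaking bonds stand at 59% of their change in bond order at the transition state, with a synchronicity of 0.80 at the transition state. The blind forecast that the transition state would be central holds: the saddle point is central.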